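In the partner `CC(=O)[N-:4][N+:6](C)=[CH2:5]`, three atoms form a chain, N4, N6 and C5. N4 carries an acetyl group, bound through its carbonyl carbon, and a formal negative charge. N6, at the centre of the chain, carries a methyl group and a formal positive charge, and it is joined by a double bond to C5, an unsubstituted methylene end. This arrangement makes the molecule an azomethine imine. The partner `c1csc([C:9]#[CH:7])c1` is a terminal alkyne: C7 bears a hydrogen, and C9 bears a thiophene ring, attached through the ring carbon next to sulfur. The reaction as drawn is `CC(=O)[N-:4][N+:6](C)=[CH2:5].c1csc([C:9]#[CH:7])c1>>CC(=O)[N:4]1[N:6](C)[CH2:5][CH:7]=[C:9]1c1cccs1`.

Each end of the chain meets one end of the triple bond. The methylene end C5 joins the terminal carbon C7, and N4 joins C9, the carbon that bears the thiophene ring. Two bonds form, C5-C7 and N4-C9, so a ring of five atoms closes: N4, N6, C5, C7 and C9. In the same step C5-N6 drops to a single bond and C7-C9 drops to a double bond. The nitrogen-nitrogen bond remains in place, and the acetyl carbonyl and the thiophene ring take part in no bond change as drawn. The product, `CC(=O)[N:4]1[C:9](c2cccs2)=[CH:7][CH2:5][N:6]1C`, is neutral, and both formal charges are gone. The acetyl group stays on N4, the methyl group stays on N6, and the thiophene ring stays on C9, which now stands next to the acetylated nitrogen. C7 keeps its hydrogen, and C5 is a ring methylene flanked by N6 and C7. What remains to ask is how high the barrier to this ring is.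

Energies are electronic, at B3LYP-D3(BJ)/def2-SVP; the barrier is counted from the complex of the two partners; each number in a solvent rests on single points at the gas-phase geometries and is set against the gas phase; 0.5 kcal/mol or less counts as about the same. For the closure of this ring the calculation gives a barrier of 8.4 kcal/mol in the gas phase. The conductor-like model raises the barrier by 1.9 kcal/mol in acetonitrile and raises it by 1.0 kcal/mol in toluene. SMD raises the barrier by 1.2 kcal/mol in acetonitrile and leaves it unchanged to the tenth of a kcal/mol in toluene: the second counts as about the same as in the gas phase. Between the conductor-like model and SMD the barrier differs most for toluene: by 1.0 kcal/mol, SMD's being the lower. The charges are IAO charges. The labelled atoms are the three chain atoms N4, N6 and C5 and the two alkyne carbons C7 and C9; at them C5-C7 and N4-C9 form, C5-N6 drops to a single bond and C7-C9 drops to a double bond. At the transition state the labelled atoms bear 0.15 e less charge, signs aside, than at the reactant end of the path. Of every 100 steps computed alike whose labelled atoms bear over 0.10 e less charge, signs aside, at the transition state, acetonitrile in the conductor-like model lowers the barrier in 31, leaves it about the same in 36 and raises it in 33: this step is one of the 33 with the higher barrier; in SMD acetonitrile raises this step's barrier.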